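The bonds to make and break can be read straight off the drawn step, `CCOC(=O)[C:7]([CH:2]=[CH2:4])=[N+:5]=[N-:8]>>CCOC(=O)[C:7]1=[CH:2][CH2:4][N:8]=[N:5]1`. One new bond has to be made, C4-N8, and no bond breaks outright. The rest of the work is a reshuffling of bond order along the chain. Start with the left-hand structure. C7 carries the ethyl ester, the diazo group and the vinyl group. The vinyl group is C2 and C4: C2 is the inner carbon with its one hydrogen, and C4 is the methylene end. The diazo group is N5 and N8: N5 is bonded to C7 and carries the formal plus charge, and N8 is the terminal nitrogen with the formal minus charge. Walk along the chain from C4 through C2, C7 and N5 and you reach N8, four bonds away. Those two chain ends are the atoms that have to meet.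

Now the right-hand structure. The product is a five-membered ring with two neighbouring nitrogens and three carbons. In it, C4 is a methylene group bonded to C2 and N8. C4-C2 and C7-N5 drop to single bonds and C2-C7 rises to a double bond, so the carbon-carbon double bond now lies inside the ring, next to the ester. N5-N8 is drawn as a double bond on both sides. The formal charges of the diazo group are gone in the product, and both nitrogens are drawn neutral. The ester group appears in no bond change. All of this is one reaction step, with one saddle point between the open chain and the ring. The question is how high that saddle point stands above the open chain.

Energies are electronic, at B3LYP-D3(BJ)/def2-SVP; the barrier is counted from the minimum at the reactant end of the path; each number in a solvent rests on single points at the gas-phase geometries and is set against the gas phase; 0.5 kcal/mol or less counts as about the same. For the closure from open chain to ring, the calculation finds a barrier of 29.1 kcal/mol in the gas phase. For acetonitrile, the conductor-like model lowers the barrier by 1.0 kcal/mol; SMD lowers it by 1.7 kcal/mol. For toluene, the conductor-like model lowers the barrier by 0.5 kcal/mol; SMD lowers it by 1.0 kcal/mol: the first counts as about the same as in the gas phase. In the conductor-like model the barrier comes out about the same in acetonitrile and in toluene: 0.5 kcal/mol apart. By charge is meant the IAO charge. The labelled atoms are the two nitrogens N5 and N8, the ester-bearing C7, the inner vinyl carbon C2 and the methylene end C4, and the bonds that change at them are C4-N8, C2-C7, C4-C2, C7-N5 and N5-N8, though the last is drawn double on both sides and only its computed bond order shifts. Signs aside, the labelled atoms bear 0.32 e less charge at the transition state than at the reactant end of the path. Take 100 steps computed alike whose labelled atoms bear over 0.10 e less charge, signs aside, at the transition state: acetonitrile in the conductor-like model lowers the barrier in 31 of them, leaves it about the same in 35 and raises it in 34; this step is among the 31 with the lower barrier; in SMD acetonitrile lowers this step's barrier.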